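The reaction as drawn is `c1c(Cl)cccc1-c1cc2[C@](OC(=Nc2cc1)S)(C[CH:2]=[CH2:4])C.c1(F)ccc(cc1)[C:8]#[N+:9][O-:6]>>c1cc(ccc1[C:8]1[CH2:4][C@@H:2]([O:6][N:9]=1)C[C@@]1(C)OC(S)=Nc2ccc(cc12)-c1cc(Cl)ccc1)F`. On the left stands the substrate, a fused ring system in which one ring carbon carries a methyl group and an allyl chain, with C2 and C4 as the two carbons of the terminal double bond. Another carbon of the same ring, set between oxygen and nitrogen, carries the sulfur, and a chlorophenyl group hangs on the benzene ring. The second reactant is the fluorophenyl nitrile oxide, with C8 bonded to N9, N9 bonded to O6 and the fluorophenyl ring on C8. The product holds one new five-membered ring. Its members are C2, C4, C8, N9 and O6, and C4-C8 and C2-O6 are the two new bonds. In the product, C4-C2 becomes a single bond and C8-N9 becomes a double bond. This is a cycloaddition of a nitrile oxide to a terminal alkene.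

The forecaster was shown the drawings, the changing bonds, the method and what was asked, and no number. The forecaster judged the electronic effect of the alkyl chain on the alkene to be weak. It reasoned that nitrile oxides were reactive dipoles of high energy. The bending needed at the saddle point was expected to be moderately costly. The forecaster reasoned that an electronic energy from separated molecules would carry no zero-point or entropy penalty. It expected attractive dispersion contact between the aryl ring of the dipole and the bicyclic framework of the substrate to bring the barrier down. The forecaster pictured the bond between the unhindered terminal C4 and the dipole carbon C8 as the more advanced of the two. It expected the bond between the substituted C2 and O6 to be the longer contact. The forecaster reasoned that the oxygen contact should be naturally longer because the dipole terminus was less advanced in bonding.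

Behind structures and energies stands the neural network potential OrbMol v2. The potential was fitted to ωB97M-V/def2-TZVPD. Geometries and energies both carry a correction from a small network trained on like steps at the potential's target DFT level. Gas-phase electronic energy is meant, measured from the separate molecules. For the height of the step, the calculation yields a barrier of 9.8 kcal/mol. The blind forecast of 10.0 kcal/mol for the barrier lies 0.2 kcal/mol over the calculated value. The step as a whole carries an energy change of -54.2 kcal/mol between the separated, relaxed molecules of the two sides. A single starting conformer underlies the barrier.

The geometry of the saddle point comes next. GFN2-xTB gave both the charges and the Wiberg bond orders. Between the reacting atoms the computed structure shows a bond order of 0.27 for C4-C8 at the saddle point and a bond order of 0.19 for C2-O6. It also carries a bond order of 1.69 for C4-C2, a bond order of 2.06 for C8-N9 and a bond order of 1.38 for N9-O6. The substrate has given up electron density at the saddle point, and the fluorophenyl nitrile oxide has taken up electron density at the transition state.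

For the distances, the reference is the pair of new bonds, with C4-C8 measuring 1.50 Å at the end of the path and C2-O6 at 1.44 Å at the end of the path. The computed saddle point places C4-C8 at 2.16 Å in the transition state. The guess of 2.25 Å for C4-C8 is 0.09 Å longer than the calculated value. The carbon-oxygen contact stands with C2-O6 of length 2.28 Å at the saddle. The guess of 2.42 Å for C2-O6 is 0.14 Å longer than the calculated value.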